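`COC(=O)O[C:8]1=[CH:7][C@H:6](c2ccccc2)[N:5]=[N:2][CH2:9]1>>COC(=O)O[C:8](/[CH:7]=[CH:6]/c1ccccc1)=[CH2:9].[N:5]#[N:2]`

`Cl[C:8]1=[CH:7][C@@H:6](c2ccccc2)[N:5]=[N:2][CH2:9]1>>Cl[C:8](/[CH:7]=[CH:6]/c1ccccc1)=[CH2:9].[N:5]#[N:2]`

The two reactions shown share their class: either one, taken from left to right as drawn, is a retro-Diels-Alder loss of dinitrogen from a 3,6-dihydropyridazine to a diene.

The group on C8 is what differs: the methoxycarbonyloxy member has a methoxycarbonyloxy group there, bound through its oxygen, and the chloro member has a chlorine atom. On the left-hand side of each reaction stands one molecule with a six-membered ring. Going round that ring: N2 is double-bonded to N5, N5 is bonded to C6, C6 carries the phenyl group and is bonded to C7, C7 is double-bonded to C8, C8 is bonded to the methylene carbon C9, and C9 is bonded back to N2. On the right-hand side stand two molecules: dinitrogen, made of N2 and N5, and an open-chain diene with the phenyl group on C6 and a methylene end at C9.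

The bond changes are the same in both members. Two bonds break, C6-N5 and C9-N2. C6-C7 rises to a double bond, and C8-C9 rises to a double bond too. C7-C8 drops to a single bond. N2-N5 rises to a triple bond.

On the left-hand side the changed group sits on C8, an atom whose own bonds to C7 and C9 both change, and next to C9, one end of a bond that breaks. On the right-hand side it is still on C8, which now has a single bond to C7 and a double bond to C9.

Structures are not part of the comparison: reactants and products are those optimised at B3LYP-D3(BJ)/def2-SVP for both levels; a reaction energy is, for both members, the difference between the separate, relaxed molecules of the two sides, left-hand side subtracted from right-hand side; which member has the lower, that is the more negative, reaction energy is said only for differences above 1.0 kcal/mol; the reaction energies compared are electronic ones, for the gas phase.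

The methoxycarbonyloxy member's reaction energy at B3LYP-D3(BJ)/def2-SVP amounts to -36.3 kcal/mol, the chloro member's to -37.7 kcal/mol; the chloro member's reaction energy is the lower of the two, by 1.4 kcal/mol.

Taken at ωB97M-V/def2-TZVP, the reaction energy is -38.9 kcal/mol in the methoxycarbonyloxy member's case and -40.8 kcal/mol in the chloro member's, so that the chloro member lies 1.9 kcal/mol lower.

On paper, the chloro member's reaction forwards and the methoxycarbonyloxy member's backwards add up to an exchange, whose energy is the chloro member's reaction energy less the methoxycarbonyloxy member's.

The step from B3LYP-D3(BJ)/def2-SVP to ωB97M-V/def2-TZVP changes the reaction energy of the methoxycarbonyloxy member by -2.6 kcal/mol and that of the chloro member by -3.1 kcal/mol; the difference between the two changes by 0.5 kcal/mol, from -1.4 kcal/mol to -1.9 kcal/mol.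

For 315 pairs from 253 reactions of the class, this change of level shifts a reaction energy by 4.5 kcal/mol and the difference within a pair by 0.5 kcal/mol, median sizes; in eight pairs out of ten the difference changes by at most 1.2 kcal/mol; a lower member can be named at B3LYP-D3(BJ)/def2-SVP in 240 pairs: at ωB97M-V/def2-TZVP the same member is lower in 201, the other in none, and the call is too close in 39; this pair was itself counted.

If a further pair from the class is to be judged, the difference at ωB97M-V/def2-TZVP can be put equal to the one at B3LYP-D3(BJ)/def2-SVP, a rule that is off by 1.2 kcal/mol or less eight times out of ten; the lower member stays the lower in 201 of 240 pairs that can be ranked; the 0.5 kcal/mol of a difference compares with 4.5 kcal/mol for a reaction energy on its own: at least double; what is measured is the change of level, not the error of either level.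

For this pair the rule is off by 0.5 kcal/mol, a miss within the 1.2 kcal/mol that covers eight pairs in ten; the ranking is the same both times: the chloro member lies lower at B3LYP-D3(BJ)/def2-SVP and at ωB97M-V/def2-TZVP.

How often such an estimate holds was counted on some computed cases of the class; for further cases it may hold less often.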